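Look first at what sits on the reacting atoms in `COc1ccc([C@H:4]([O:2][CH:5]=[CH2:3])[CH:9]=[CH2:1])cc1>>COc1ccc(/[CH:4]=[CH:9]/[CH2:1][CH2:3][CH:5]=[O:2])cc1`. C4 carries a hydrogen, the ether oxygen O2, the vinyl carbon C9 and a benzene ring with a methoxy group para to C4. O2 links C4 to C5, and C5 is the inner carbon of a vinyl group that ends in C3. C9 is doubly bonded to the terminal carbon C1.

The step drawn here, read from left to right, is a Claisen-type [3,3]-sigmatropic rearrangement of an allyl vinyl or allyl aryl ether, sulfide or amine.

What must change? C3-C1 forms and O2-C4 breaks. C5-O2 rises to a double bond, C4-C9 gains double-bond character, and C3-C5 and C9-C1 each drop to a single bond. At the saddle point the reacting atoms form a ring of six atoms, a chair.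

What would you expect from these structures? The forecaster reasoned that C4 would carry partial positive charge at the saddle point because the carbon-oxygen bond should run ahead of the carbon-carbon bond. The forecaster expected the methoxy-bearing ring to spread that charge, so the barrier should sit below that of the unsubstituted parent ether. The same ring should end up conjugated with the new C4-C9 double bond, and the forecaster expected a reaction clearly downhill, somewhat more so than for the parent.

Before any number, fix the terms: here the level is ωB97M-V/def2-TZVP//B3LYP-D3(BJ)/def2-SVP in the gas phase, energies are told in electronic energy and a barrier is measured from the reactant at its lowest located minimum, save where something else is named. How high is the barrier, then? The calculation gives a barrier of 29.9 kcal/mol above the reactant at its lowest located minimum, in electronic energy at ωB97M-V/def2-TZVP//B3LYP-D3(BJ)/def2-SVP in the gas phase. On that height, the blind forecast of 25.0 kcal/mol for the barrier in electronic energy above the reactant at its lowest located minimum at ωB97M-V/def2-TZVP//B3LYP-D3(BJ)/def2-SVP in the gas phase was 4.9 kcal/mol too low.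

But which energy do you mean? Zero-point energy comes in with a barrier of 28.5 kcal/mol above the reactant at its lowest located minimum, in electronic energy with zero-point energy at ωB97M-V/def2-TZVP//B3LYP-D3(BJ)/def2-SVP in the gas phase. Enthalpy comes next, at a barrier of 28.1 kcal/mol above the reactant at its lowest located minimum, in enthalpy at ωB97M-V/def2-TZVP//B3LYP-D3(BJ)/def2-SVP in the gas phase. Free energy then stands at a barrier of 29.1 kcal/mol above the reactant at its lowest located minimum, in free energy (harmonic, 1 atm) at ωB97M-V/def2-TZVP//B3LYP-D3(BJ)/def2-SVP in the gas phase.

What is the treatment of low modes after Grimme? Each vibration's entropy is placed between that of a harmonic oscillator and that of a free rotor, the softer the vibration the closer to the rotor, while zero-point energy and enthalpy stay harmonic. With it you arrive at a barrier of 29.0 kcal/mol above the reactant at its lowest located minimum, in free energy (low modes after Grimme, 1 atm) at ωB97M-V/def2-TZVP//B3LYP-D3(BJ)/def2-SVP in the gas phase. The standard state comes last, with a barrier of 29.1 kcal/mol above the reactant at its lowest located minimum, in free energy (harmonic, 1 M) at ωB97M-V/def2-TZVP//B3LYP-D3(BJ)/def2-SVP in the gas phase, and beside it a barrier of 29.0 kcal/mol above the reactant at its lowest located minimum, in free energy (low modes after Grimme, 1 M) at ωB97M-V/def2-TZVP//B3LYP-D3(BJ)/def2-SVP in the gas phase.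

Now keep the geometries and vary the level. On the geometries optimised at B3LYP-D3(BJ)/def2-SVP, the saddle point's and those of the minima on both sides, the barrier in electronic energy above the reactant at its lowest located minimum in the gas phase comes to 23.3 kcal/mol at B3LYP-D3(BJ)/def2-SVP, 22.8 kcal/mol at B3LYP/6-31G(d), 21.2 kcal/mol at B3LYP-D3(BJ)/def2-TZVP, 30.7 kcal/mol at M06-2X/def2-TZVP and 29.9 kcal/mol at ωB97M-V/def2-TZVP. Measured against the geometry's own level, from B3LYP-D3(BJ)/def2-SVP to B3LYP/6-31G(d)//B3LYP-D3(BJ)/def2-SVP the barrier, counted from the reactant at its lowest located minimum, moves by 0.5 kcal/mol: the two values count as about the same; both barriers are in electronic energy in the gas phase. Next, from B3LYP-D3(BJ)/def2-SVP to B3LYP-D3(BJ)/def2-TZVP//B3LYP-D3(BJ)/def2-SVP the barrier, counted from the reactant at its lowest located minimum, falls by 2.1 kcal/mol; both barriers are in electronic energy in the gas phase. Then, from B3LYP-D3(BJ)/def2-SVP to M06-2X/def2-TZVP//B3LYP-D3(BJ)/def2-SVP the barrier, counted from the reactant at its lowest located minimum, rises by 7.4 kcal/mol; both barriers are in electronic energy in the gas phase.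

What does a continuum solvent do? At B3LYP-D3(BJ)/def2-SVP, in electronic energy, a conductor-like polarizable continuum model of acetonitrile in place of the gas phase lowers the barrier, counted from the reactant at its lowest located minimum, by 2.0 kcal/mol. Change the model and at B3LYP-D3(BJ)/def2-SVP, in electronic energy, the SMD (solvation model based on density) continuum model of acetonitrile in place of the gas phase lowers the barrier, counted from the reactant at its lowest located minimum, by 2.2 kcal/mol. Change the solvent too and at B3LYP-D3(BJ)/def2-SVP, in electronic energy, the SMD (solvation model based on density) continuum model of toluene in place of the gas phase lowers the barrier, counted from the reactant at its lowest located minimum, by 1.5 kcal/mol.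

Where does the step lead? You read a -21.9 kcal/mol reaction energy between the minima at the two ends of the path, in electronic energy at B3LYP-D3(BJ)/def2-SVP in the gas phase. The step has a -20.5 kcal/mol reaction energy between the minima at the two ends of the path, in electronic energy at ωB97M-V/def2-TZVP//B3LYP-D3(BJ)/def2-SVP in the gas phase. The calculation finds a -19.6 kcal/mol reaction energy between the reactant and the product, each at its lowest located minimum, in electronic energy at ωB97M-V/def2-TZVP//B3LYP-D3(BJ)/def2-SVP in the gas phase. The blind forecast of -23.0 kcal/mol for the reaction energy in electronic energy between the reactant and the product, each at its lowest located minimum at ωB97M-V/def2-TZVP//B3LYP-D3(BJ)/def2-SVP in the gas phase was 3.4 kcal/mol too low.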